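`C[C:7](=[O:2])[N:3](C)[C:1](N)=O`

Question: what does the exchange of a methyl group for an amino group on C7 do to the barrier of this carbamoyl shift from nitrogen to oxygen?

Read the structures as drawn. In the methyl member the reaction is `C[C:7](=[O:2])[N:3](C)[C:1](N)=O>>C/[C:7]([O:2][C:1](N)=O)=[N:3]\C`, and in the amino member it is `C[N:3]([C:7](N)=[O:2])[C:1](N)=O>>C/[N:3]=[C:7](\N)[O:2][C:1](N)=O`. In both, N3 bears a methyl group and two acyl carbons, C1 and C7. C1 is the carbon of a carbamoyl group, with its own amino group and carbonyl oxygen. C7 is doubly bound to O2. The bond C1-O2 forms and the bond N3-C1 breaks, while N3-C7 rises to a double bond and C7-O2 drops to a single bond. The reacting atoms N3, C7, O2 and C1 make a ring of four atoms at the transition state. The varied group stands on C7. This atom gains and loses no partner, but it is directly joined to O2 and to N3, the two atoms between which C1 travels.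

The forecaster reasoned that an amino group on C7 pushes electron density onto O2 and makes it a stronger nucleophile toward C1. It reasoned that the amino lone pair would also spread over the new double bond of the product. The forecaster thought that the transition state and the product should both be stabilised by this. It conceded that the reactant of the amino member might pay something for diverting its oxygen, but it expected the gain to outweigh that cost. The forecaster concluded that the ring of four atoms would fix the overall height and that the substituent would shift it by a smaller amount.

For the numbers, energies are given in electronic energy at ωB97M-V/def2-TZVP//B3LYP-D3(BJ)/def2-SVP in the gas phase, unless something else is named, and a barrier is counted from the minimum at the reactant end of the path. On the effect of the exchange, the calculation gives that the barrier in electronic energy above the minimum at the reactant end of the path at ωB97M-V/def2-TZVP//B3LYP-D3(BJ)/def2-SVP in the gas phase of the amino member lies 4.0 kcal/mol above that of the methyl member. On the order of the two members: the blind forecast that the amino member would have the lower barrier does not hold: the barrier in electronic energy above the minimum at the reactant end of the path at ωB97M-V/def2-TZVP//B3LYP-D3(BJ)/def2-SVP in the gas phase for the methyl member, 47.7 kcal/mol, is lower than that for the amino member, 51.7 kcal/mol. On the size of the gap: the blind forecast of 4.0 kcal/mol for the gap by which the amino member would lie below the other, both barriers taken in electronic energy above the minimum at the reactant end of the path at ωB97M-V/def2-TZVP//B3LYP-D3(BJ)/def2-SVP in the gas phase, came out 8.0 kcal/mol too large.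

Now the end of the step. By the calculation, the reaction energy in electronic energy between the minima at the two ends of the path at ωB97M-V/def2-TZVP//B3LYP-D3(BJ)/def2-SVP in the gas phase for the amino member, 23.2 kcal/mol, is higher than that for the methyl member, 21.0 kcal/mol. At this level, and counted from the reactant, the forecaster's guess that the amino group would on balance stabilise the product does not hold.

Next the two transition states. On where they lie along the path, the transition state is central in both members. For what comes next, charges are IAO charges and bond orders are Wiberg bond orders in the IAO basis, at B3LYP-D3(BJ)/def2-SVP. By these measures, the two members are about the same in the mean share of their change in bond order that the two forming and breaking bonds have made, the charge on C1 and the synchronicity, all at the transition state. The attacking oxygen carries a charge of -0.45 e on O2 at the transition state of the methyl member and a charge of -0.47 e on O2 at the transition state of the amino member. For the nitrogen that C1 leaves, the calculation gives that the charge on N3 at the transition state of the methyl member, -0.27 e, is more positive than that at the transition state of the amino member, -0.34 e.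

Which charge on this nitrogen goes with which barrier?

In this pair the lower barrier in electronic energy above the minimum at the reactant end of the path at ωB97M-V/def2-TZVP//B3LYP-D3(BJ)/def2-SVP in the gas phase goes with the less negative charge on N3 at the transition state.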